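Which groups sit at the reacting atoms of `[BH3-:1][NH3+:3].CC(C)(C)/[CH:8]=[N:5]/C>>[BH2:1][NH2:3].CC(C)(C)[CH2:8][NH:5]C`? In the imine, C8 carries a tert-butyl group and one hydrogen, N5 carries a methyl group, and a double bond joins C8 to N5. In the amine borane, B1 carries H1 and two further hydrogens, and N3 carries H3 and two further hydrogens. B1 and N3 are bonded to each other, with the formal negative charge on B1 and the formal positive charge on N3.

What happens to these atoms? As drawn, from left to right, this step is a transfer of two hydrogens from an amine borane to an imine. B1-H1 and H3-N3 break, H1-C8 and H3-N5 form, and C8-N5 drops to a single bond.

How hard should that be, judging from the structures alone? The forecaster reasoned that H1 and H3 would cross the polarized double bond in a matched sense. It reasoned that B1-H1 would be weak and hydridic and that H3-N3 would be acidic. The forecaster judged that the tert-butyl group would make C8 a somewhat weaker hydride acceptor than an aryl-substituted imine carbon. The forecaster expected an unactivated aliphatic imine to cost somewhat more than a ketone or an activated imine.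

And how much energy should the step release? The forecaster reasoned that two strong new bonds to hydrogen would replace B1-H1 and H3-N3. It also reasoned that the double bond of the imine would be traded for a weaker one between boron and nitrogen. The forecaster expected the saturated amine to be stable and expected the step to be exothermic.

How high is the climb? Unless something else is named, an energy here is an electronic energy at ωB97M-V/def2-TZVP on geometries from B3LYP-D3(BJ)/def2-SVP in the gas phase, and a barrier is counted from the separated molecules. The calculation gives this step an 11.9 kcal/mol barrier in electronic energy above the separated molecules at ωB97M-V/def2-TZVP//B3LYP-D3(BJ)/def2-SVP in the gas phase. The blind forecast of 26.0 kcal/mol for the barrier in electronic energy above the separated molecules at ωB97M-V/def2-TZVP//B3LYP-D3(BJ)/def2-SVP in the gas phase came out 14.1 kcal/mol too high.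

Does that number depend on the method applied to the same structures? Keeping the structures of the saddle point and of the minima on both sides as B3LYP-D3(BJ)/def2-SVP gave them, the barrier in electronic energy above the separated molecules in the gas phase is 4.8 kcal/mol at B3LYP-D3(BJ)/def2-SVP, 14.8 kcal/mol at B3LYP/6-31G(d), 9.9 kcal/mol at M06-2X/def2-TZVP, 9.0 kcal/mol at ωB97X-D/6-311+G(d,p) and 11.9 kcal/mol at ωB97M-V/def2-TZVP.

What does each single change of method do, starting from the method that made the geometries? Going from B3LYP-D3(BJ)/def2-SVP to B3LYP/6-31G(d)//B3LYP-D3(BJ)/def2-SVP, in electronic energy in the gas phase, raises the barrier, counted from the separated molecules, by 10.0 kcal/mol. Next, going from B3LYP-D3(BJ)/def2-SVP to M06-2X/def2-TZVP//B3LYP-D3(BJ)/def2-SVP, in electronic energy in the gas phase, raises the barrier, counted from the separated molecules, by 5.1 kcal/mol. The third change completes the set: going from B3LYP-D3(BJ)/def2-SVP to ωB97X-D/6-311+G(d,p)//B3LYP-D3(BJ)/def2-SVP, in electronic energy in the gas phase, raises the barrier, counted from the separated molecules, by 4.2 kcal/mol.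

What happens to the climb once a solvent surrounds the molecules? For the first solvent, going from the gas phase to a conductor-like polarizable continuum model of acetonitrile at B3LYP-D3(BJ)/def2-SVP, in electronic energy, raises the barrier, counted from the separated molecules, by 10.0 kcal/mol, and going from the gas phase to the SMD (solvation model based on density) continuum model of acetonitrile at B3LYP-D3(BJ)/def2-SVP, in electronic energy, raises the barrier, counted from the separated molecules, by 10.5 kcal/mol. For the second solvent, going from the gas phase to a conductor-like polarizable continuum model of toluene at B3LYP-D3(BJ)/def2-SVP, in electronic energy, raises the barrier, counted from the separated molecules, by 5.6 kcal/mol, and going from the gas phase to the SMD (solvation model based on density) continuum model of toluene at B3LYP-D3(BJ)/def2-SVP, in electronic energy, raises the barrier, counted from the separated molecules, by 5.3 kcal/mol.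

Where does the step lead once both hydrogens have moved? The calculation arrives at a -19.7 kcal/mol reaction energy in electronic energy between the minima at the two ends of the path at ωB97M-V/def2-TZVP//B3LYP-D3(BJ)/def2-SVP in the gas phase. Beside it stands a -17.7 kcal/mol reaction energy in electronic energy between the minima at the two ends of the path at B3LYP-D3(BJ)/def2-SVP in the gas phase. The third figure for this question is a -27.0 kcal/mol reaction energy in electronic energy between the separate, relaxed molecules of the two sides at ωB97M-V/def2-TZVP//B3LYP-D3(BJ)/def2-SVP in the gas phase. The blind forecast of -18.0 kcal/mol for the reaction energy in electronic energy between the separate, relaxed molecules of the two sides at ωB97M-V/def2-TZVP//B3LYP-D3(BJ)/def2-SVP in the gas phase came out 9.0 kcal/mol too high.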